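The question is how high the barrier of this step stands and what that figure depends on: `c1cccc(c1)COC(=O)c1[nH]c(c(c1C)CC)[CH:9]=[O:8].C1C[N:3]([C@H](C([OH:5])=O)C1)/[CH:4]=[CH:2]/C>>C1CC[C@@H](C([O-:5])=O)/[N+:3]1=[CH:4]/[C@H:2]([C@@H:9]([OH:8])c1c(CC)c(C)c([nH]1)C(OCc1ccccc1)=O)C`.

The aldehyde group C9-O8 sits on the pyrrole ring, on the carbon next to the ring nitrogen with its hydrogen. The other carbon next to that nitrogen carries the ester group. In the enamine, C2 carries a methyl group and is double-bonded to C4, which is bonded to N3 of the proline ring. The carboxylic acid group on that ring holds H5 on O5. Between the two sides, C9-C2 and O8-H5 form and H5-O5 breaks. C4-C2 turns into a single bond, N3-C4 becomes a double bond and C9-O8 falls to a single bond. In the product N3 carries a formal positive charge and O5 a formal negative one. As drawn, the step is an addition of a proline enamine to an aldehyde.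

The forecaster reasoned that the move of H5 from O5 to O8 would make this charge separation affordable in the gas phase. It judged the aldehyde a poor electrophile, since the pyrrole ring should donate into the carbonyl group. Attack should also sacrifice that conjugation. The forecaster expected the saddle point to lie above the separate molecules. For the two sides, the new carbon-carbon single bond should pay for the lost carbon-oxygen double bond, though the lost conjugation should reduce the gain. Separating charge should cost energy in the gas phase, but the new hydroxyl group at O8 should repay part of that through contact with the carboxylate at O5. The forecaster concluded that the reaction would be downhill.

On the energies, the zero is the isolated molecules, in gas-phase electronic energy, unless said otherwise. The neural network potential OrbMol v2 yielded both energies and geometries. This step has a barrier of 4.8 kcal/mol above the separate molecules, in electronic energy. The blind forecast of 4.0 kcal/mol for the barrier in electronic energy above the isolated molecules was 0.8 kcal/mol too low. The barrier rests on a single starting conformer.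

Next comes the kind of energy. The treatment of low modes after Grimme gives each vibration an entropy between that of a harmonic oscillator and that of a free rotor, the closer to the rotor the softer the vibration, while zero-point energy and enthalpy stay harmonic. On that treatment, the barrier counted from the isolated molecules grows by 15.7 kcal/mol once free energy (1 atm, 298 K, low modes after Grimme) takes the place of electronic energy. The step then shows a barrier of 20.5 kcal/mol above the isolated molecules, in free energy.

The remaining question is the zero of the count. Counting from the two partners' complex instead of the separated molecules adds 11.0 kcal/mol to the electronic barrier. The step here shows a barrier of 15.8 kcal/mol above the complex of the two partners, in electronic energy. Beside it stands a barrier of 16.8 kcal/mol above the two partners' complex, in free energy.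

Now the two sides of the step. The reaction has a -6.6 kcal/mol reaction energy between the separated, relaxed molecules of both sides, in electronic energy. The blind forecast of -9.0 kcal/mol for the reaction energy in electronic energy between the separated, relaxed molecules of both sides proved 2.4 kcal/mol too low. The reaction also has a 4.4 kcal/mol reaction energy between the path's two minima (from the complex, not from the isolated molecules), in electronic energy. The potential was trained to match ωB97M-V in def2-TZVPD. The energy of the saddle point was lowered by three tenths of a kcal/mol, a shift fitted to DFT on similar steps. Zero-point energy is left out of the electronic energies, while a hydrogen moves in this step.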